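Read off the drawing, the reacting atoms carry these groups. The acetoxy member reacts as `CC(=O)O/[CH:7]=[CH:2]/[CH:9]=[CH:3]/C.FC(F)C[CH:6]=[O:5]>>CC(=O)O[C@@H:7]1[CH:2]=[CH:9][C@H:3](C)[O:5][C@H:6]1CC(F)F`. The methoxy member has the diene `C/C=C/C=C/OC` in place of `C/C=C/C=C/OC(C)=O`, and it meets the same aldehyde, `O=CCC(F)F`.

C7, at one end of the diene, carries the oxygen group. C3, at the other end, carries a methyl group. C6, the aldehyde carbon, carries a difluoroethyl group and is double-bonded to O5. C7-C6 forms and C3-O5 forms, so a ring of six atoms closes. C7-C2 and C9-C3 drop to single bonds, C2-C9 rises to a double bond, and C6-O5 drops to a single bond. The one change sits on C7 itself, an atom that gains a bond.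

What should that change do? The forecaster pictured the aldehyde as the electron-poor partner, and it thought the diene would supply the electrons. The forecaster reasoned that the methoxy group would be a strong donor, with its oxygen lone pairs free to push into the diene. It expected the acetoxy group to be a much weaker donor, because that oxygen lone pair would already be shared with the ester carbonyl. A more electron-rich diene should pair better with the aldehyde and reach its transition state at lower cost. The forecaster concluded that the methoxy member would have the lower barrier, and it guessed a size for the gap.

How do the two barriers stand? Here the level is ωB97M-V/def2-TZVP//B3LYP-D3(BJ)/def2-SVP in the gas phase, energies are told in electronic energy and a barrier is measured from the separated molecules, save where something else is named. The members are compared by their exo transition states, and the endo ones are left out. The blind forecast that the methoxy member would have the lower barrier does not hold: the barrier in electronic energy above the separated molecules at ωB97M-V/def2-TZVP//B3LYP-D3(BJ)/def2-SVP in the gas phase for the acetoxy member, 22.3 kcal/mol, is lower than that for the methoxy member, 24.2 kcal/mol. Set side by side, the barrier in electronic energy above the separated molecules at ωB97M-V/def2-TZVP//B3LYP-D3(BJ)/def2-SVP in the gas phase of the acetoxy member lies 1.9 kcal/mol below that of the methoxy member. As for the gap between the members, the blind forecast of 2.5 kcal/mol for the gap by which the methoxy member would lie below the other, both barriers taken in electronic energy above the separated molecules at ωB97M-V/def2-TZVP//B3LYP-D3(BJ)/def2-SVP in the gas phase, came out 4.4 kcal/mol too large.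

Now the transition states. The group stands on C7. The bond to ask about is C7-C6, and then C3-O5. Bond orders are Wiberg bond orders in the IAO basis and charges are IAO charges, at B3LYP-D3(BJ)/def2-SVP. The two members are about the same in the mean share of their change in bond order that the two forming bonds have made, the charge on C7, the charge on C3 and the charge on O5, all at the transition state.

At the other end of C7-C6 sits C6, the aldehyde carbon. There the charge on C6 at the transition state of the methoxy member, 0.13 e, is more negative than that at the transition state of the acetoxy member, 0.16 e.

How evenly do the two forming bonds change? The acetoxy member shows a synchronicity of 0.85 at the transition state of the acetoxy member, and the methoxy member shows a synchronicity of 0.90 at the transition state of the methoxy member.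

Where on the path does each saddle point stand? The transition state is central in both members.

Where does the step end? The products are `CC(=O)O[C@@H:7]1[CH:2]=[CH:9][C@H:3](C)[O:5][C@H:6]1CC(F)F` and `CO[C@@H:7]1[CH:2]=[CH:9][C@H:3](C)[O:5][C@H:6]1CC(F)F`, each with O5 in a ring of six atoms. The reaction energy in electronic energy between the separate, relaxed molecules of the two sides at ωB97M-V/def2-TZVP//B3LYP-D3(BJ)/def2-SVP in the gas phase for the acetoxy member, -30.1 kcal/mol, is lower than that for the methoxy member, -25.1 kcal/mol.

A second pair of barriers closes the comparison: the barrier in electronic energy above the separated molecules at B3LYP-D3(BJ)/def2-SVP in the gas phase for the methoxy member, 17.3 kcal/mol, and that for the acetoxy member, 17.5 kcal/mol, are about the same.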